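How high is the barrier of the step `C1[C@H]2[C@@]3(CC[C@]4(C)C(=CC(c5c4[c:9]c(OC[CH:5]=[CH2:8])c(O)c5C)=O)[C@]3(CC[C@]2(CC[C@@]1(C)NC(OCC)=O)C)C)C>>C1C[C@@]2(C)[C@H]3[C@@](CC[C@@](NC(=O)OCC)(C3)C)(C)CC[C@@]2(C2=CC(c3c(C)c(O)c4OC[CH:5][CH2:8][c:9]4c3[C@]12C)=O)C`, and how long is the forming bond at its transition state?

C9 is a ring carbon that carries no hydrogen and bears the radical centre. One neighbour of C9 carries the allyloxy oxygen, and the other is a ring-fusion carbon bonded to a quaternary carbon with a methyl group. The oxygen holds a methylene group, then C5, which has one hydrogen and a double bond to the terminal methylene C8. The bond C8-C9 forms, C8-C5 turns into a single bond, and in the product the unpaired electron sits on C5. What happens here is an attack of an aryl radical on an allyl group that makes a six-membered ring.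

The forecaster reasoned that the radical at C9 should be highly reactive because its unpaired electron is not delocalised into the ring. The forecaster expected a strongly exothermic closure, and it judged that the transition state would be early. Attack at the unsubstituted methylene terminus should be easy. The forecaster argued that the tether would add a cost because the link through oxygen must bring C8 to the radical orbital. The barrier was expected to stay low, and the forming bond should remain long.

The optimised structures give a C8-C5 separation of 1.32 Å at the path's start, then C8-C5 measuring 1.35 Å in the transition structure, and C8-C5 measuring 1.49 Å in the path's last minimum. The new bond shows C8-C9 at 2.27 Å at the transition state and C8-C9 measuring 1.52 Å at the path's product end. The blind forecast of 2.32 Å for C8-C9 in the transition state came out 0.05 Å too long.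

Now the height of the step. The origin of both geometries and energies is a neural network potential, OrbMol v2. Barriers start from the path's first minimum, as gas-phase electronic energy. The closure carries an 8.9 kcal/mol barrier. The blind forecast of 8.0 kcal/mol for the barrier proved 0.9 kcal/mol too low. For the step as a whole the computation returns a reaction energy that comes to -27.0 kcal/mol between the path's two minima. The path was traced from a single initial conformer. The potential was built to copy ωB97M-V in def2-TZVPD.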